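Drawn side by side, `C1NC12C[O:6][CH2:9]2>>C1N[C@@]12C[O+:6]=[C-:9]2.[H][H]` is the first reaction and `C[C:10](C)([C:11]#N)[C:1](=O)[NH:8]O>>C[C:10](C)=[C:1]=O.N#[C:11][NH:8]O` is the second reaction. Each arrow starts at one molecule and ends at two, and the labels mark the atoms at which bonds change.

The first reaction starts from `C1NC12C[O:6][CH2:9]2`, a small spiro compound in which one carbon atom is shared by two saturated rings. One ring, an aziridine, has three members: the shared carbon, a methylene carbon and a nitrogen that carries one hydrogen. The other ring, an oxetane, has four members: the shared carbon, a methylene carbon, the oxygen O6 and the methylene carbon C9. C9 is bonded to O6 on one side and to the shared carbon on the other, and it carries H9a and H9b. Both C9-H9a and C9-H9b break, and H9a-H9b forms: the two hydrogens leave one carbon atom and depart as the molecule `[H][H]`. What remains is `[C-:9]1=[O+:6]C[C@]12CN2`, where C9 carries no hydrogen and has two bonded neighbours, O6 and the shared carbon. C9-O6 rises to a double bond, and the drawing places a positive formal charge on O6 and a negative formal charge on C9. Both rings are still there at the end, and the nitrogen keeps its hydrogen. The surroundings of the shared carbon change in the drawing as well: its two neighbours in the oxygen ring are both methylene carbons at the start and two different carbons at the end, and the product is drawn with a defined configuration at that centre. In the calculated transition state C9, H9a and H9b form a ring of three atoms, and C9-O6 lies outside that ring. The step takes two hydrogens off one carbon and leaves a new small molecule beside a ring system with the same heavy atoms. Each barrier is counted from the minimum at the reactant end of the path; all stand at ωB97M-V/def2-TZVP on geometries from B3LYP-D3(BJ)/def2-SVP in the gas phase. Zero-point and thermal terms come from a frequency calculation at B3LYP-D3(BJ)/def2-SVP, at 298.15 K. The barrier of the first reaction, kind by kind, in kcal/mol: 89.6 (electronic energy), 83.2 (with zero-point energy), 83.3 (enthalpy), 83.3 (free energy, harmonic, 1 atm), 83.2 (free energy, low modes after Grimme, 1 M).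

The second reaction starts from `C[C:10](C)([C:11]#N)[C:1](=O)[NH:8]O`, an open chain with no ring at all. Its central carbon C10 is quaternary: it carries two methyl groups, the cyano group through C11, and the carbonyl carbon C1. C1 bears its oxygen by a double bond and is joined to N8, and N8 carries one hydrogen and a hydroxyl group. The end of the chain is a hydroxamic acid. C10-C11 breaks, and the cyano group leaves C10. N8-C1 breaks, and the nitrogen leaves C1. N8-C11 forms, and the cyano group, with its triple bond intact, now stands on nitrogen. C10-C1 rises to a double bond. Beside the carbonyl double bond at C1 that gives `C[C:10](C)=[C:1]=O`, a ketene with two methyl groups on C10 and two adjacent double bonds at C1. The other product, `N#[C:11][NH:8]O`, is a small molecule in which N8 carries the cyano carbon C11, its hydroxyl group and its hydrogen. Every hydrogen stays on the atom that bore it at the start, and neither product carries a formal charge. In the calculated transition state C10, C11, N8 and C1 form a ring of four atoms, and the four bonds that change are the sides of that ring. The barrier of the second reaction, kind by kind, in kcal/mol: 85.1 (electronic energy), 82.5 (with zero-point energy), 82.6 (enthalpy), 82.1 (free energy, harmonic, 1 atm), 82.3 (free energy, low modes after Grimme, 1 M).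

Read off the drawings, the two reactions share a tally: in each, two bonds break, one bond forms and one bond rises to a double bond. Each reactant is a neutral molecule with carbon, nitrogen and oxygen in it, and each of the two reactions splits off a small molecule. The reactants themselves look quite unlike each other. The first has six heavy atoms in two rings, and the second has nine heavy atoms in an open chain with a cyano group and a carbonyl group. In the first reaction the two bonds that break meet at one carbon atom, whereas in the second reaction they share no atom. The first reaction hands over two single atoms that pair up, and the second reaction moves a whole cyano group from carbon to nitrogen. The first reaction ends with formal charges in its ring product, and the second reaction ends with two uncharged products, one of them a ketene. From 1 atm to 1 M neither free-energy barrier moves: in each reaction one species becomes one saddle point. The low modes' treatment after Grimme moves the first reaction's barrier by -0.1 and the second's by +0.2 kcal/mol in the last step, apart from the standard state.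

Set side by side, in the first reaction a hydrogen is among the atoms whose bonds form or break, in the second reaction none is; both start from one molecule and end as more than one; the two are paired because their electronic barriers lie within 5.0 kcal/mol, their heavy atoms within three, they share no molecule and are not of one class. In electronic energy the first reaction's barrier is the higher by 4.5 kcal/mol; in free energy (low modes after Grimme, 1 M) the two lie within 1.0 kcal/mol of each other: the gap has closed to within that mark. Zero-point energy gives -3.8, the step to enthalpy 0.0, the step to free energy +0.5 and the last step -0.3 kcal/mol to the first reaction's barrier less the second's: in sum -3.6 kcal/mol, from +4.5 kcal/mol in electronic energy to +0.9 kcal/mol in free energy (low modes after Grimme, 1 M); a plus raises the first reaction's barrier against the second's. No other step moves the gap as far as zero-point energy does; in 81 of every 100 pairs of this kind (a hydrogen at the changing bonds in one reaction alone; both from one molecule to more than one) drawn as this one is, computed alike, in which one step leads at all, the same step leads. With zero-point energy the first reaction's barrier changes by -6.4 and the second reaction's by -2.6 kcal/mol: the lower step, by 3.8 kcal/mol, is the first reaction's. The bond C9-H9a sits on C9, the ring carbon between O6 and the shared spiro carbon of the oxetane. In the calculation, the first reaction has seven modes above 2,500 cm-1 in the reactant and five at the saddle point; the second has eight and eight; in both the first count equals the number of bonds to hydrogen atoms; in the first reaction two bonds to hydrogen break, C9-H9a and C9-H9b, and two such modes are missing at the saddle point; in the second reaction none breaks and none is missing. Across both reactions, the modes above 2,500 cm-1 move the first reaction's barrier by -8.5 and the second's by -0.5 kcal/mol: the first reaction's part is the lower by 8.0 kcal/mol; all other modes together move the first's by +2.1 and the second's by -2.1 kcal/mol. For the spiro compound and the cyano amide, as in 82 of 100 pairs of this kind, the reaction with a hydrogen among the atoms whose bonds form or break has the lower zero-point step; this share is counted over all pairs of the kind, and asks only which zero-point step is the lower. The modes above 2,500 cm-1 are the stretches of the bonds to hydrogen; in the first reaction the two bonds to hydrogen that break have no such stretch at the saddle point, and these stretches' zero-point energy comes off the barrier; of the 8.0 kcal/mol that the modes above 2,500 cm-1 put between the two zero-point steps, all other modes together take back 4.2 kcal/mol.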